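In `C[CH2:2][CH:1]=O.O[NH2:8]>>C[CH3:2].O=[CH:1][NH:8]O`, the reacting carbon C1 of propanal is an aldehyde carbon, holding a double-bonded oxygen and one hydrogen, and its neighbour C2 is a methylene carbon that carries the methyl group; the reacting nitrogen N8 of hydroxylamine holds a hydroxyl group and two hydrogens, one of them H8. A carbon-hydrogen bond forms, a carbon-nitrogen bond forms, a carbon-carbon bond breaks and a hydrogen-nitrogen bond breaks: this step and the other members of its class, steps that start from two molecules, taken from a public data set and computed anew, share this pattern of bonds. Of a structure only the changing bonds, and which of them have an atom in common, decide on membership; 10 non-hydrogen atoms is the largest member's size. In propanal C2-C1 breaks, the bond joining the methylene carbon to the aldehyde carbon, and in hydroxylamine N8-H8 breaks. H8 passes from nitrogen to carbon: C2-H8 forms at the methylene carbon, and C1-N8 forms between the aldehyde carbon and the nitrogen. At the saddle point the reacting atoms C1, C2, H8 and N8 make up a ring of four atoms. The products are ethane, `C[CH3:2]`, in which C2 now bears the former H8 as its third hydrogen beside the methyl group, and a formamide with a hydroxyl group on nitrogen, `O=[CH:1][NH:8]O`, in which C1 is now an amide carbon bearing N8 in place of C2, and N8 bears C1 in place of H8. Gas phase, electronic energies, barriers from the separated molecules; the geometries come from B3LYP-D3(BJ)/def2-SVP. This step's barrier is 62.2 kcal/mol at M06-2X/def2-TZVP and 63.5 kcal/mol at ωB97M-V/def2-TZVP: it moves by +1.3 kcal/mol. For that change the class's median is +0.6 kcal/mol over 90 steps computed alike; eight of ten lie between +0.1 kcal/mol and +1.1 kcal/mol; this step lies over the upper end of that span. What carries over to a next step computed alike is the barrier at M06-2X/def2-TZVP plus the class's median, with an allowance of 0.5 kcal/mol, as an estimate of the barrier at ωB97M-V/def2-TZVP: of the steps counted, eight of ten or more bear that out. Taken as it is, this step's barrier at M06-2X/def2-TZVP misses the one at ωB97M-V/def2-TZVP by 1.3 kcal/mol; with the median added the sum reads 62.8 kcal/mol and misses by 0.7 kcal/mol: outside the allowance. This step is one of the 90 steps counted.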